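What is actually on the page? The step as drawn is `C[CH2:8][OH:4].Fc1cc(F)cc([N:7]=[CH2:1])c1>>C[CH:8]=[O:4].Fc1cc(F)cc([NH:7][CH3:1])c1`. In the first molecule, C8 carries a methyl group, H8 and O4, and O4 carries H4. In its partner, C1 is a methylene end doubly bonded to N7, and N7 sits on a six-membered ring bearing two fluorine atoms. Comparing the two sides, H8-C1 forms and H4-N7 forms, H8-C8 breaks and O4-H4 breaks, C8-O4 rises to a double bond and C1-N7 drops to a single bond.

The step drawn here, read from left to right, is an uncatalysed transfer of two hydrogens from an alcohol to an imine.

The drawing says nothing about energy. What does any barrier for this step rest on? It rests on one set of structures: the saddle point and the minima on both sides were optimised at B3LYP-D3(BJ)/def2-SVP, and every other level is a single point on those geometries. How high is the barrier at the level that found them? What do the other levels give on the same structures?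

Energies are given in electronic energy at B3LYP-D3(BJ)/def2-SVP in the gas phase and a barrier is counted from the separated molecules, unless something else is named. The saddle point carries a 15.7 kcal/mol barrier at B3LYP-D3(BJ)/def2-SVP in the gas phase, in electronic energy, above the separated molecules. What happens when the dispersion term is taken away and the basis set stays? The calculation gives a 20.9 kcal/mol barrier at B3LYP/def2-SVP//B3LYP-D3(BJ)/def2-SVP in the gas phase, in electronic energy, above the separated molecules. And with the dispersion term back and another basis set? That single point yields an 18.5 kcal/mol barrier at B3LYP-D3(BJ)/6-31G(d)//B3LYP-D3(BJ)/def2-SVP in the gas phase, in electronic energy, above the separated molecules. What of the levels that change both functional and basis set? One of them brings a 26.7 kcal/mol barrier at M06-2X/6-311+G(d,p)//B3LYP-D3(BJ)/def2-SVP in the gas phase, in electronic energy, above the separated molecules. Its partner with a different basis set brings a 26.8 kcal/mol barrier at M06-2X/def2-TZVP//B3LYP-D3(BJ)/def2-SVP in the gas phase, in electronic energy, above the separated molecules. The remaining level stands at a 25.1 kcal/mol barrier at ωB97X-D/6-311+G(d,p)//B3LYP-D3(BJ)/def2-SVP in the gas phase, in electronic energy, above the separated molecules.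

Does the energy of the whole step depend on the level too? The geometry's own level has a -16.4 kcal/mol reaction energy at B3LYP-D3(BJ)/def2-SVP in the gas phase, in electronic energy, between the separate, relaxed molecules of the two sides. Next comes a -16.2 kcal/mol reaction energy at B3LYP/def2-SVP//B3LYP-D3(BJ)/def2-SVP in the gas phase, in electronic energy, between the separate, relaxed molecules of the two sides, and then a -15.1 kcal/mol reaction energy at B3LYP-D3(BJ)/6-31G(d)//B3LYP-D3(BJ)/def2-SVP in the gas phase, in electronic energy, between the separate, relaxed molecules of the two sides. The remaining three entries are a -12.6 kcal/mol reaction energy at M06-2X/6-311+G(d,p)//B3LYP-D3(BJ)/def2-SVP in the gas phase, in electronic energy, between the separate, relaxed molecules of the two sides, a -12.7 kcal/mol reaction energy at M06-2X/def2-TZVP//B3LYP-D3(BJ)/def2-SVP in the gas phase, in electronic energy, between the separate, relaxed molecules of the two sides and a -14.7 kcal/mol reaction energy at ωB97X-D/6-311+G(d,p)//B3LYP-D3(BJ)/def2-SVP in the gas phase, in electronic energy, between the separate, relaxed molecules of the two sides.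

How large is each shift against the level of the geometry? Take the barriers again in the same order. For the dispersion term, at B3LYP-D3(BJ)/def2-SVP, in electronic energy, the D3(BJ) dispersion term lowers the barrier, counted from the separated molecules, by 5.2 kcal/mol. For the change of basis set alone, from B3LYP-D3(BJ)/def2-SVP to B3LYP-D3(BJ)/6-31G(d)//B3LYP-D3(BJ)/def2-SVP the barrier, counted from the separated molecules, rises by 2.8 kcal/mol; both barriers are in electronic energy in the gas phase. Then come the two levels that share a functional. In the one case, from B3LYP-D3(BJ)/def2-SVP to M06-2X/6-311+G(d,p)//B3LYP-D3(BJ)/def2-SVP the barrier, counted from the separated molecules, rises by 11.0 kcal/mol; both barriers are in electronic energy in the gas phase. In the other, from B3LYP-D3(BJ)/def2-SVP to M06-2X/def2-TZVP//B3LYP-D3(BJ)/def2-SVP the barrier, counted from the separated molecules, rises by 11.1 kcal/mol; both barriers are in electronic energy in the gas phase. Finally, from B3LYP-D3(BJ)/def2-SVP to ωB97X-D/6-311+G(d,p)//B3LYP-D3(BJ)/def2-SVP the barrier, counted from the separated molecules, rises by 9.4 kcal/mol; both barriers are in electronic energy in the gas phase.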